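`O=[N+]([O-])/[CH:1]=[CH:2]/[CH:4]=[CH2:3].CN(C)C(=O)C[CH:5]=[O:9]`

In the nitro-substituted diene `[CH2:3]=[CH:4]/[CH:2]=[CH:1]/[N+](=O)[O-]` the nitro group sits on C1, one end of the diene, and the other end, C3, is an unsubstituted methylene. The partner is an aldehyde with its carbonyl carbon C5 and its oxygen O9. The dimethylcarbamoyl member starts from `CN(C)C(=O)C[CH:5]=[O:9]`, and the 3-furyl member starts from `[O:9]=[CH:5]Cc1ccoc1`. The group that is changed sits on no reacting atom: a methylene stands between it and C5. The reaction of the dimethylcarbamoyl member is drawn as `O=[N+]([O-])/[CH:1]=[CH:2]/[CH:4]=[CH2:3].CN(C)C(=O)C[CH:5]=[O:9]>>CN(C)C(=O)C[C@H:5]1[CH2:3][CH:4]=[CH:2][C@H:1]([N+](=O)[O-])[O:9]1`, and that of the 3-furyl member as `O=[N+]([O-])/[CH:1]=[CH:2]/[CH:4]=[CH2:3].c1cc(C[CH:5]=[O:9])co1>>O=[N+]([O-])[C@H:1]1[CH:2]=[CH:4][CH2:3][C@H:5](Cc2ccoc2)[O:9]1`. Two bonds form, C3-C5 and C1-O9, and they close a six-membered ring that holds O9. C5-O9 drops to a single bond, C3-C4 and C2-C1 drop to single bonds, and C4-C2 rises to a double bond.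

From the structures alone, the forecaster expected positive charge to gather on C5 at the transition state. The forecaster reasoned that the dimethylcarbamoyl group would pull density through the methylene, and that this would make the carbonyl oxygen a weaker nucleophile and destabilise that charge. The forecaster judged the 3-furyl group to be close to neutral through the linker, and it thought that the ring could offer a stabilising contact to C5. Both effects should point the same way and should stay small across the methylene. The forecaster concluded that the 3-furyl member would have the lower barrier by a narrow margin.

Energies are given in electronic energy at ωB97M-V/def2-TZVP//B3LYP-D3(BJ)/def2-SVP in the gas phase and a barrier is counted from the separated molecules, unless something else is named. On the ordering of the two members, the blind forecast that the 3-furyl member would have the lower barrier does not hold: the barrier in electronic energy above the separated molecules at ωB97M-V/def2-TZVP//B3LYP-D3(BJ)/def2-SVP in the gas phase for the 3-furyl member, 26.6 kcal/mol, is higher than that for the dimethylcarbamoyl member, 23.2 kcal/mol. The blind forecast of 1.2 kcal/mol for the gap by which the 3-furyl member would lie below the other, both barriers taken in electronic energy above the separated molecules at ωB97M-V/def2-TZVP//B3LYP-D3(BJ)/def2-SVP in the gas phase, came out 4.6 kcal/mol too large. Put directly, the barrier in electronic energy above the separated molecules at ωB97M-V/def2-TZVP//B3LYP-D3(BJ)/def2-SVP in the gas phase of the 3-furyl member lies 3.4 kcal/mol above that of the dimethylcarbamoyl member.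

In both members the reacting atoms form a ring of six atoms at the transition state, on the exo path. The bond orders are of Wiberg's kind, in the IAO basis and the charges are IAO charges, at B3LYP-D3(BJ)/def2-SVP. How far have C3-C5 and C1-O9 come at that point? Across the pair, the two members are about the same in the mean share of their change in bond order that the two forming bonds have made, the charge on C3, the charge on C1, the charge on C5, the charge on O9 and the synchronicity, all at the transition state. For the position along the path, the transition state is central in both members. As for where the step ends, the reaction energy in electronic energy between the separate, relaxed molecules of the two sides at ωB97M-V/def2-TZVP//B3LYP-D3(BJ)/def2-SVP in the gas phase for the dimethylcarbamoyl member, -33.3 kcal/mol, and that for the 3-furyl member, -32.9 kcal/mol, are about the same. A final comparison sets the two barriers side by side: the barrier in electronic energy above the separated molecules at B3LYP-D3(BJ)/def2-SVP in the gas phase for the dimethylcarbamoyl member, 16.2 kcal/mol, is lower than that for the 3-furyl member, 21.2 kcal/mol.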